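Notes to self on the cycloaddition of `Br/[CH:9]=[CH:6]/[CH:7]=[CH2:1]` and `O=C1C=C(F)C(=O)[CH:3]=[CH:4]1`. Start with the groups as drawn. In the open-chain partner, bromine sits on C9, and C9 is double-bonded to C6; C6 is singly bonded to C7, and C7 is double-bonded to the unsubstituted methylene end C1. In the ring partner, C3 and C4 are joined by a double bond, and each of the two is attached to a carbonyl carbon. The fluorine sits on the other double bond of that six-membered ring, on the carbon attached to the carbonyl group next to C3. That fluorinated double bond is the same on both sides of the equation.

The product is `O=C1C=C(F)C(=O)[C@H:3]2[C@@H:9](Br)[CH:6]=[CH:7][CH2:1][C@@H:4]12`. Two bonds form: C1-C4 is a new bond and C9-C3 is a new bond. C1-C7, C6-C9 and C4-C3 each drop to a single bond, while C7-C6 rises to a double bond. C3, C9 and C4 become stereocentres, with the bromine on C9 next to C3.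

At the saddle point the reacting atoms make a ring of six atoms, and the arrangement found is endo. The saddle point and the minima on both sides were optimised at B3LYP-D3(BJ)/def2-SVP; each other level is a single point on those geometries.

Questions to keep open while reading on: how high is the barrier at the geometry's own level? What does each of the other levels give for this same saddle point, and which way does each shift go? What happens to the reaction energy?

Convention for these notes: unless something else is named, an energy here is an electronic energy at B3LYP-D3(BJ)/def2-SVP in the gas phase, and a barrier is counted from the separated molecules.

For the climb to the endo saddle point the calculation gives a barrier in electronic energy above the separated molecules at B3LYP-D3(BJ)/def2-SVP in the gas phase that comes to 6.4 kcal/mol. On the product side it finds a reaction energy in electronic energy between the separate, relaxed molecules of the two sides at B3LYP-D3(BJ)/def2-SVP in the gas phase that comes to -44.2 kcal/mol.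

Next, the level with the same functional name and the other basis set. Here the single points yield a barrier in electronic energy above the separated molecules at B3LYP-D3(BJ)/def2-TZVP//B3LYP-D3(BJ)/def2-SVP in the gas phase that comes to 10.5 kcal/mol. Against the geometry's own level: in electronic energy in the gas phase, the change from B3LYP-D3(BJ)/def2-SVP to B3LYP-D3(BJ)/def2-TZVP//B3LYP-D3(BJ)/def2-SVP raises the barrier, counted from the separated molecules, by 4.1 kcal/mol. The product side comes out as a reaction energy in electronic energy between the separate, relaxed molecules of the two sides at B3LYP-D3(BJ)/def2-TZVP//B3LYP-D3(BJ)/def2-SVP in the gas phase that comes to -35.7 kcal/mol.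

Then the remaining level. The computed result is a barrier in electronic energy above the separated molecules at M06-2X/def2-TZVP//B3LYP-D3(BJ)/def2-SVP in the gas phase that comes to 12.9 kcal/mol. Its reaction energy entry is a reaction energy in electronic energy between the separate, relaxed molecules of the two sides at M06-2X/def2-TZVP//B3LYP-D3(BJ)/def2-SVP in the gas phase that comes to -41.5 kcal/mol. As for the shift, in electronic energy in the gas phase, the change from B3LYP-D3(BJ)/def2-SVP to M06-2X/def2-TZVP//B3LYP-D3(BJ)/def2-SVP raises the barrier, counted from the separated molecules, by 6.5 kcal/mol.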